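Which alkyne carbon ends up on sulfur when these two molecules meet, and how high is the barrier each way?

Start with the drawing. The first molecule is `c1ccc([C:2]#[N+:5][S-:3])cc1`. A phenyl group sits on C2, C2 is bonded to N5, and N5 is bonded to S3, the end of the chain, which carries no group at all. The drawing gives N5 a formal positive charge and S3 a formal negative one. The second molecule is `C1CC1[C:1]#[CH:7]`. Its triple bond joins C1, which carries a cyclopropyl group, to C7, which carries a hydrogen. Each molecule therefore offers two reacting atoms, one with a group on it and one without.

The two ends of the chain, C2 and S3, have to bond to the two alkyne carbons, and there are exactly two ways to pair them. One path is named substituted carbon at sulfur: `c1ccc([C:2]#[N+:5][S-:3])cc1.C1CC1[C:1]#[CH:7]>>c1ccc(-[c:2]2[n:5][s:3][c:1](C3CC3)[cH:7]2)cc1`. Here C2-C7 forms and S3-C1 forms, and the cyclopropyl group stands on the ring carbon next to sulfur. The other is named substituted carbon at carbon: `c1ccc([C:2]#[N+:5][S-:3])cc1.C1CC1[C:1]#[CH:7]>>c1ccc(-[c:2]2[n:5][s:3][cH:7][c:1]2C2CC2)cc1`. Here C2-C1 forms and S3-C7 forms, and the cyclopropyl group stands on the ring carbon next to the one that bears the phenyl group. Either way the product is a five-membered ring with sulfur and nitrogen side by side.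

Let me give you the reasoning of a forecaster who saw the structures and no numbers. The forecaster reasoned that S3 would be the nucleophilic end of the chain and that it would seek the better acceptor of the two alkyne carbons. It reasoned that C1 would be that acceptor, with the cyclopropyl group acting as a small donor. The forecaster thought that C2 would be the electrophilic end and would pair with C7. The forecaster argued that a cyclopropyl group at the sulfur end would stay far from the phenyl group on C2. The forecaster expected that the two effects would point the same way, and that the substituted carbon at sulfur path would have the lower barrier.

What follows is electronic energy at ωB97M-V/def2-TZVP on geometries from B3LYP-D3(BJ)/def2-SVP in the gas phase, with each barrier counted from the separated molecules, wherever nothing else is named. The blind forecast that the substituted carbon at sulfur path would have the lower barrier does not hold: the barrier in electronic energy above the separated molecules at ωB97M-V/def2-TZVP//B3LYP-D3(BJ)/def2-SVP in the gas phase on the substituted carbon at carbon path, 12.2 kcal/mol, and that on the substituted carbon at sulfur path, 11.7 kcal/mol, are about the same.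

Stated as a gap, the barrier in electronic energy above the separated molecules at ωB97M-V/def2-TZVP//B3LYP-D3(BJ)/def2-SVP in the gas phase of the substituted carbon at sulfur path and that of the substituted carbon at carbon path lie 0.5 kcal/mol apart, which counts as about the same. The substituted carbon at sulfur path and the substituted carbon at carbon path lie too close to name a winner.

Now look at the far end of each path, the two products. For these, the reaction energy in electronic energy between the separate, relaxed molecules of the two sides at ωB97M-V/def2-TZVP//B3LYP-D3(BJ)/def2-SVP in the gas phase on the substituted carbon at sulfur path, -86.1 kcal/mol, is lower than that on the substituted carbon at carbon path, -84.6 kcal/mol.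

Then go back to the top of each path and see how the bonds stand there. Two conventions come in at this point: charges are IAO charges and bond orders are Wiberg bond orders in the IAO basis, at B3LYP-D3(BJ)/def2-SVP. The transition state is early in both paths, and the two paths are about the same in the mean share of their change in bond order that the two forming bonds have made and the charge on C2, all at the transition state.

What differs is the balance between the two new bonds of each path. Here the synchronicity at the transition state of the substituted carbon at sulfur path, 0.88, is smaller than that at the transition state of the substituted carbon at carbon path, 0.94. S3-C7 and C2-C1 are about equally far along at the transition state of the substituted carbon at carbon path.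

Now take the atoms one at a time, beginning with sulfur: the charge on S3 at the transition state of the substituted carbon at sulfur path, 0.00 e, is more negative than that at the transition state of the substituted carbon at carbon path, 0.04 e. On the alkyne side, the structure with the substituted carbon at sulfur shows -0.27 e on C7 at the transition state of the substituted carbon at sulfur path and 0.00 e on C1. The structure with the substituted carbon at carbon shows -0.22 e on C7 at the transition state of the substituted carbon at carbon path and -0.07 e on C1.

One last pair of barriers is worth a look: the barrier in electronic energy above the separated molecules at B3LYP-D3(BJ)/def2-SVP in the gas phase on the substituted carbon at carbon path, 8.8 kcal/mol, is higher than that on the substituted carbon at sulfur path, 7.4 kcal/mol.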